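I read the groups off the drawing before anything else. The reactant is `C/[C:1](N)=[C:9](\N)[C:3](O)=[C:6](N)[NH2:2]`. C1 carries a methyl group and an amino group. C9 carries an amino group. C3 carries a hydroxyl group. C6 carries two amino groups, and one of them is N2, which bears H2. The backbone runs C1, C9, C3, C6, N2. Two carbon-carbon double bonds are drawn in it.

Now the product, `[H]/[N:2]=[C:6](N)/[C:3](O)=[C:9](/N)[CH:1](C)N`. The former H2 sits on C1. So C1-H2 forms and N2-H2 breaks. The double bonds are drawn in new places. C6-N2 rises to a double bond. C3-C6 drops to a single bond. C3-C9 rises to a double bond. C9-C1 drops to a single bond. I count the reacting atoms: H2, C1, C9, C3, C6, N2. That makes a ring of six atoms at the saddle point. One molecule on each side.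

What would one expect from the structures alone? The forecaster reasoned that a hydrogen shared between both ends of a chain bent into a ring should cost a good deal of energy. It reasoned that the amino and hydroxyl groups should bring the barrier below that of an unsubstituted chain. The forecaster thought that H2 should sit closer to N2 than to C1 at the saddle point. It also reasoned that C1 would have to pyramidalize before it could bind H2 well, so the N-H bond was expected to have lost more than the new bond to carbon had won.

I take the geometry first. The calculation gives lengths of 1.47 Å for C1-H2 and 1.26 Å for N2-H2 at the transition state. On the carbon side: the forecast of 1.40 Å for C1-H2 came out 0.07 Å too short, which counts as a hit. On the nitrogen side: the forecast of 1.35 Å for N2-H2 came out 0.09 Å too long, which counts as a hit.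

Distances alone do not tell me how far each bond has changed. I need bond orders, and a convention for them: by bond order is meant the Wiberg bond order in the IAO basis, by charge the IAO charge, at B3LYP-D3(BJ)/def2-SVP on the data set's geometries. The calculation gives a bond order of 0.38 for C1-H2 at the transition state and a bond order of 0.51 for N2-H2. On the share of each change: C1-H2 has made 41% of its change in bond order, and N2-H2 has made 44% of its change in bond order. On the two changing bonds: the blind forecast that N2-H2 would be further along than C1-H2 at the transition state does not hold: at the transition state, N2-H2 and C1-H2 are about equally far along. How does the backbone look in the same picture? The calculation gives a bond order of 1.38 for C6-N2 at the transition state, a bond order of 1.28 for C3-C6 and a bond order of 1.31 for C3-C9. For the remaining backbone bond it gives a bond order of 1.22 for C9-C1. Over all six bonds the calculation gives a synchronicity of 0.97 at the transition state. On where the saddle point stands between the two sides: the transition state is central.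

What kind of hydrogen is being handed over? The calculation shows H2 with a charge of 0.21 e at the transition state, between N2 with a charge of -0.50 e and C1 with a charge of -0.10 e.

Only now the energies. The convention comes first: the level is B3LYP-D3/TZVP in the gas phase and the energies are given in electronic energy, unless something else is named; a barrier is counted from the reactant as the data set optimised it on its own. Bond orders and charges are ours, at B3LYP-D3(BJ)/def2-SVP on the geometries of the RGD1 data set; the energies are that set's own, at B3LYP-D3/TZVP; the set assigned the saddle point to this reaction with a trained classifier, and it reports no path followed from it at a DFT level. How high is the climb? The calculation gives a barrier in electronic energy at B3LYP-D3/TZVP in the gas phase (above the reactant as the data set optimised it on its own) that comes to 26.3 kcal/mol. On that height: the blind forecast of 33.0 kcal/mol for the barrier in electronic energy at B3LYP-D3/TZVP in the gas phase (above the reactant as the data set optimised it on its own) came out 6.7 kcal/mol too high. How do the two sides compare? The calculation gives a -5.0 kcal/mol reaction energy in electronic energy at B3LYP-D3/TZVP in the gas phase (between the molecules of the two sides, each as the data set optimised it on its own). For the way back the calculation gives a 31.2 kcal/mol reverse barrier in electronic energy at B3LYP-D3/TZVP in the gas phase (above the product as the data set optimised it on its own).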